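`C[Si](C)(C)C[C:9]([O:7][CH2:2][CH:3]=[CH2:4])=[CH2:6]`

Six atoms make up the ring in which the bonds change: C6, C9, O7, C2, C3 and C4, in that order, with C6 and C4 as the two open ends of the chain. At the transition state this ring has the shape of a boat. I start by drawing the reactant, `C[Si](C)(C)C[C:9]([O:7][CH2:2][CH:3]=[CH2:4])=[CH2:6]`, which is an ether. Its oxygen, O7, is bonded to two carbons. On one side sits C2, a methylene carbon, which is bonded to C3, a carbon with one hydrogen, and C3 is double-bonded to the methylene end C4. On the other side sits C9, which is double-bonded to the methylene end C6. That gives two carbon-carbon double bonds, one at each end of the chain, with the oxygen between them.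

One group stands on the reacting atoms. C9 carries a trimethylsilylmethyl group: a methylene carbon attached to C9 and to a silicon that holds three methyl groups. The silicon lies outside the ring, two bonds from C9. C2, C3, C4 and C6 carry hydrogens alone.

In this step a new bond, C6-C4, forms between the two methylene ends, and O7-C2 breaks. C9-O7 rises to a double bond, and C2-C3 rises to a double bond. C6-C9 drops to a single bond, and C3-C4 drops to a single bond.

The product, `C[Si](C)(C)C[C:9](=[O:7])[CH2:6][CH2:4][CH:3]=[CH2:2]`, is a ketone with a terminal alkene at the other end of its chain. O7 is now the carbonyl oxygen on C9. From C9 the chain runs through two methylene carbons, C6 and C4, to C3, and C2 is the new methylene end. The trimethylsilylmethyl group stays on C9, with its bonds as they were in the reactant. C9 thus has three neighbours in the product: O7, C6 and the methylene carbon of that group.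

45 reactions that we have computed ourselves make up a card of this reaction's class: each, as drawn, a Claisen-type [3,3]-sigmatropic rearrangement of an allyl vinyl or allyl aryl ether, sulfide or amine, each with a path that joins its two ends; all of them are computed here along the path that passes through a boat-shaped saddle point, and start from an allyl vinyl ether with at most one group, at position 2. Energies are electronic energies at ωB97M-V/def2-TZVP//B3LYP-D3(BJ)/def2-SVP in the gas phase; a barrier counts from the minimum at the reactant end of the path. Eight of ten barriers of the card lie between 26.7 kcal/mol and 35.8 kcal/mol; the median is 33.2 kcal/mol. As an estimate for a member left out, the median of the others has a mean absolute error of 2.0 kcal/mol; for 62% of the members it lies within two kcal/mol. For this reaction the estimate, the median of the other members, is 33.1 kcal/mol. Its calculated barrier is 34.6 kcal/mol. Against the card's middle eight tenths this barrier lies inside the span. The estimate is 1.5 kcal/mol too low; this miss is about as large as the card's mean error, 2.0 kcal/mol. At the saddle point, C6-C4: between 2.39 Å and 2.53 Å in eight of ten of the card's reactions, 2.40 Å by the card's estimate, 2.42 Å in the calculation; O7-C2: between 1.92 Å and 1.97 Å in eight of ten of the card's reactions, 1.94 Å by the card's estimate, 1.94 Å in the calculation. Judged by how far the bond changes have come, the transition state is central.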